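In the reaction as drawn, `c1ccc([C:5]#[N+:6][CH2-:2])cc1.[CH2:3]=[O:9]>>c1ccc([C:5]2=[N:6][CH2:2][O:9][CH2:3]2)cc1`, a phenyl ring sits on C5, and each of the other two reacting carbons, C2 and C3, carries two hydrogens. As drawn, from left to right, this step is a 1,3-dipolar cycloaddition of a nitrile ylide to a carbonyl group. The left side holds two molecules. One is the nitrile ylide: C5 is joined by a triple bond to N6, which bears a formal positive charge, and N6 is joined by a single bond to C2, a methylene end that bears a formal negative charge. The other is formaldehyde, whose carbonyl group is the double bond C3-O9. The right side holds one neutral molecule, a five-membered ring of three carbons, one nitrogen and one oxygen, with the phenyl ring as its one substituent. Two bonds form in the step: C5-C3 joins the carbon bearing the phenyl ring to the carbonyl carbon, and C2-O9 joins the methylene end of the ylide to the carbonyl oxygen. No pair of bonded atoms is parted outright. C3-O9 drops to a single bond, and O9 becomes an ether oxygen. The triple bond from C5 to N6 is drawn as a double bond in the product, and both formal charges are gone. Both levels are run on one set of geometries, from B3LYP-D3(BJ)/def2-SVP; each reaction energy is taken between the separate, relaxed molecules of the two sides; all energies are electronic energies in the gas phase. From B3LYP-D3(BJ)/def2-SVP to ωB97M-V/def2-TZVP this step's reaction energy goes from -61.5 kcal/mol to -67.6 kcal/mol: the reaction energy shifts by -6.1 kcal/mol. Among the 51 steps counted for this class, the median shift is -6.0 kcal/mol and eight of ten fall between -6.5 kcal/mol and -5.2 kcal/mol; among those counted, this step lies inside that span. On a further step of the class, take 6.0 kcal/mol off the value at B3LYP-D3(BJ)/def2-SVP, and the result estimates that step's reaction energy at ωB97M-V/def2-TZVP; 0.8 kcal/mol is the margin, that span's farthest reach from its median; it is the shift's spread that the margin measures: how near either level comes to the true value is another matter. On this step: -61.5 kcal/mol less 6.0 kcal/mol gives -67.5 kcal/mol; at ωB97M-V/def2-TZVP the calculation gives -67.6 kcal/mol, 0.1 kcal/mol away, inside the margin.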